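`[CH2:5]=[N+:1]=[N-:6].C[C:4]([N+](=O)[O-])=[CH2:2]>>C[C:4]1([N+](=O)[O-])[CH2:5][N:1]=[N:6][CH2:2]1`

`[CH2:5]=[N+:1]=[N-:6].CS[C:4](C)=[CH2:2]>>CS[C:4]1(C)[CH2:5][N:1]=[N:6][CH2:2]1`

The pair shown is made of two reactions of a single class: from left to right as drawn, a 1,3-dipolar cycloaddition of a diazo compound to an alkene each time.

One group separates the two reactions: the nitro member carries a nitro group on C4, and the methylthio member carries a methylthio group there. The left-hand side of each reaction holds two molecules: the diazo compound, with C5, N1 and N6 in a chain, and an alkene whose double bond joins C4, which also bears a methyl group, to the methylene end C2. The right-hand side holds a single molecule with a ring of five atoms: C4, C5, N1, N6 and C2. Two new bonds stand on the right-hand side, C5-C4 and N6-C2. C5-N1 drops to a single bond, C4-C2 drops to a single bond, and the formal charges on N1 and N6 are gone. The changed group sits directly on C4, an atom whose bonds change: on an alkene carbon on the left-hand side, on a ring carbon on the right-hand side.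

For both members the reaction energy is taken between the separate, relaxed molecules of the two sides, right-hand side less left-hand side; lower means further towards the negative; at 1.0 kcal/mol or less apart, two reaction energies are too close to call; the four numbers rest on the structures optimised in the gas phase; the reaction energies compared are electronic ones, from the single level B3LYP-D3(BJ)/def2-SVP. In the gas phase the nitro member shows a reaction energy of -33.1 kcal/mol, the methylthio member one of -30.9 kcal/mol: the nitro member is lower in reaction energy by 2.2 kcal/mol. For the reaction energy in a conductor-like polarizable continuum model of acetonitrile the calculation returns -34.9 kcal/mol for the nitro member and -32.8 kcal/mol for the methylthio member: the nitro member is lower in reaction energy by 2.1 kcal/mol. On paper, the methylthio member's reaction forwards and the nitro member's backwards add up to an exchange, whose energy is the methylthio member's reaction energy less the nitro member's. Putting the conductor-like model of acetonitrile in place of the gas phase shifts the nitro member's reaction energy by -1.8 kcal/mol and the methylthio member's by -1.9 kcal/mol; the difference reads +2.2 kcal/mol in the gas phase and +2.1 kcal/mol in the conductor-like model of acetonitrile and so changes by 0.1 kcal/mol. Within the class (132 counted pairs from 150 reactions), a pair's difference changes by a median of 0.6 kcal/mol, against 1.6 kcal/mol for a reaction energy alone, both as sizes; in eight pairs out of ten the change is 1.3 kcal/mol or less; a lower member can be named in the gas phase in 92 pairs: in the conductor-like model of acetonitrile the same member is lower in 84, the other in none, and the call is too close in 8; this pair was itself counted. Looking ahead to the next pair of this class, estimate the difference in the conductor-like model of acetonitrile by the one in the gas phase; eight times out of ten the two lie within 1.3 kcal/mol; of the 92 ranked pairs the ranking survives in 84; single reaction energies are shifted at least twice as much, 1.6 kcal/mol against 0.6 kcal/mol in the median; agreement between the two settings is counted; the accuracy of the continuum model is a separate matter. For this pair the rule is off by 0.1 kcal/mol, a miss within the 1.3 kcal/mol that covers eight pairs in ten; the ranking is the same both times: the nitro member lies lower in the gas phase and in the conductor-like model of acetonitrile.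

How often such an estimate holds was counted on some computed cases of the class; for further cases it may hold less often.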